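On the left of `CC[C@@:4]1(c2ncco2)[CH2:6][C:2](=O)[O:3]1>>CC[C:4](c1ncco1)=[CH2:6].O=[C:2]=[O:3]`, C4 carries an ethyl group and an oxazole ring, and the oxazole is attached through its carbon between nitrogen and oxygen. C6, the neighbour of C4, is a plain methylene with two hydrogens and no other group.

The step drawn here, read from left to right, is a loss of carbon dioxide from a beta-lactone ([2+2] cycloreversion to an alkene).

The reactant `CC[C@@:4]1(c2ncco2)[CH2:6][C:2](=O)[O:3]1` is built on a four-membered ring of C4, C6, C2 and O3. C2 is the carbonyl carbon of the lactone: it holds O3 in the ring, the carbonyl oxygen outside the ring, and C6. O3 is the ring oxygen, bonded to C2 on one side and to C4 on the other. C4 bears no hydrogen and is a stereocentre, with four different partners: O3, C6, the ethyl group and the oxazole. As drawn, the ethyl group and the oxazole keep all their own bonds.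

Two bonds of the ring are lost, and they lie on opposite sides of it. C6-C2 breaks, and C4-O3 breaks. C6-C4 rises to a double bond, and O3-C2 rises to a double bond. The new alkene `[CH2:6]=[C:4](CC)c1ncco1` ends in a methylene at C6, while C4 now bears the ethyl group and the oxazole on its double bond and is a stereocentre no longer. The carbon dioxide `O=[C:2]=[O:3]` holds C2 between O3 and the former carbonyl oxygen.

The geometries come from B3LYP-D3(BJ)/def2-SVP; the barriers, electronic energies in the gas phase, count from the reactant at its lowest located minimum. -0.5 kcal/mol: by so much this step's barrier moves from B3LYP/def2-SVP, 29.8 kcal/mol, to B3LYP-D3(BJ)/def2-SVP, 29.3 kcal/mol. Over 166 steps of the class, computed alike, that change has a median of -0.8 kcal/mol; its middle eight tenths run from -1.3 kcal/mol to -0.5 kcal/mol: this step lies at the upper edge of that span. In eight of ten or more of these steps the class's median, added to the barrier at B3LYP/def2-SVP, gave the barrier at B3LYP-D3(BJ)/def2-SVP to within 0.5 kcal/mol: on a next step of the class computed alike allow for that much. Tried on this step: 29.0 kcal/mol expected, 29.3 kcal/mol found at B3LYP-D3(BJ)/def2-SVP: off by 0.3 kcal/mol, inside the allowance. B3LYP-D3(BJ)/def2-SVP puts this step's barrier too low: on the same geometries ωB97M-V/def2-TZVP gives 38.2 kcal/mol.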